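`C[C@@H:7]1[C:6](Cl)=[CH:8][CH2:1][S:4]1(=O)=O`

The bonds that have to break are C7-S4 and C1-S4, and no pair of atoms that were apart becomes bonded: `C[C@@H:7]1[C:6](Cl)=[CH:8][CH2:1][S:4]1(=O)=O>>C/[CH:7]=[C:6](\Cl)[CH:8]=[CH2:1].O=[S:4]=O`. As drawn, from left to right, this step is a cheletropic loss of sulfur dioxide from a 3-sulfolene to a diene. The reactant is a five-membered ring of one sulfur and four carbons, with two oxygens on the sulfur. S4 is bonded to C7 and C1, and the ring's double bond is C6-C8. C7 carries a methyl group and one hydrogen and is a stereocentre, C6 carries the chlorine, C8 one hydrogen and C1 two hydrogens. On the product side stand an open-chain chlorinated diene and sulfur dioxide, which is S4 with its two oxygens. C7-C6 rises to a double bond, C8-C1 rises to a double bond, and C6-C8 drops to a single bond. The stereocentre at C7 is gone, and the diene is drawn with the methyl group and the chlorine cis across C7-C6. A reaction energy is the difference between the separate, relaxed molecules of the two sides; all energies are electronic energies in the gas phase; the geometries come from B3LYP-D3(BJ)/def2-SVP and stay the same at both levels. This step's reaction energy reads 6.0 kcal/mol at B3LYP-D3(BJ)/def2-SVP and 15.4 kcal/mol at ωB97M-V/def2-TZVP: a shift of +9.4 kcal/mol. Over 493 counted steps of this class, the shift has a median of +8.8 kcal/mol, eight of ten from +7.6 kcal/mol to +10.1 kcal/mol; this step is among those counted and lies inside that span. As to a further step of the class, the class's rule gives that step's reaction energy at ωB97M-V/def2-TZVP as the one at B3LYP-D3(BJ)/def2-SVP plus 8.8 kcal/mol, allowing 1.3 kcal/mol, as far as that span reaches from the median; the margin tells how well the one level can stand in for the other in this class, not how accurate either is. This step by the rule: 6.0 kcal/mol plus 8.8 kcal/mol comes to 14.8 kcal/mol, against 15.4 kcal/mol at ωB97M-V/def2-TZVP; the difference, 0.6 kcal/mol, is inside the margin.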